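`FC(F)[C:3]#[N+:9][S-:6].CO[C:8]1=[CH:7]CCCC1=O`

Which bonds have to be made and which broken, among C3, N9, S6, C7 and C8, in `FC(F)[C:3]#[N+:9][S-:6].CO[C:8]1=[CH:7]CCCC1=O>>CO[C@@:8]12C(=O)CCC[C@@H:7]1[C:3](C(F)F)=[N:9][S:6]2`? As drawn, from left to right, this step is a 1,3-dipolar cycloaddition of a nitrile sulfide to an alkene.

Two bonds have to be made, C3-C7 and S6-C8, and none is broken outright. C7-C8 drops to a single bond. C3-N9, a triple bond as drawn in the reactant, stands as a double bond in the product.

What does `FC(F)[C:3]#[N+:9][S-:6]` bring to these bonds? It has three labelled atoms in a row: C3 is triply bonded to N9, and N9 is singly bonded to S6. The drawing puts a formal positive charge on N9 and a formal negative charge on S6. C3 bears one further group, the difluoromethyl group, and no hydrogen. S6 bears nothing beyond N9.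

What does `CO[C:8]1=[CH:7]CCCC1=O` bring? It is a six-membered ring ketone with its carbon-carbon double bond, C7-C8, in the ring. C8 bears the methoxy group and is bonded to the ketone carbon. C7 bears one hydrogen and is bonded to a ring methylene.

Which end of the double bond takes which end of the other partner? As drawn, C3 is joined to C7, the carbon with the hydrogen, and S6 is joined to C8, the carbon with the methoxy group.

What is new in `CO[C@:8]12[S:6][N:9]=[C:3](C(F)F)[C@H:7]1CCCC2=O`? A five-membered ring runs through C3, N9, S6, C8 and C7, and it shares C7-C8 with the six-membered ring. C8 now bears sulfur, the methoxy group and the ketone carbon, and C7 bears C3 and its hydrogen. Both are drawn as stereocentres. C3 keeps the difluoromethyl group, and the formal charges are gone.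

Geometries from B3LYP-D3(BJ)/def2-SVP; on them electronic energies in the gas phase, barriers from the complex of the two partners. The barriers here count from the complex to which the two molecules first bind: at B3LYP-D3(BJ)/def2-SVP it lies 8.5 kcal/mol below them, and from them the barrier would read -6.3 kcal/mol, a negative number. The depth of the complex is no sharp number here: in a double-zeta basis close partners borrow each other's basis functions, and that lowers both the complex and the transition state by a few kcal/mol against the separated molecules.

Between B3LYP-D3(BJ)/def2-SVP and B3LYP-D3(BJ)/def2-TZVP this step's barrier moves by +1.1 kcal/mol: from 2.2 kcal/mol to 3.3 kcal/mol. The class's own record, 667 steps computed alike: a median move of +0.7 kcal/mol, eight of ten from +0.1 kcal/mol to +1.1 kcal/mol: this step lies at the upper edge of that span. Add the class's median to a barrier at B3LYP-D3(BJ)/def2-SVP: in eight of ten or more of these steps the sum lay within 0.6 kcal/mol of the barrier at B3LYP-D3(BJ)/def2-TZVP; on a next step of the class allow for as much. This step's own sum, 2.9 kcal/mol, misses its barrier at B3LYP-D3(BJ)/def2-TZVP by 0.4 kcal/mol: within the allowance; with nothing added the two barriers lie 1.1 kcal/mol apart; this step is itself among the 667 steps counted.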